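Which bonds have to be made and broken in `C[c:3]1o[c:2](C)[cH:5][cH:7]1.COC[C:6](C)=[S:8]>>COC[C@@:6]1(C)[C@@:3]2(C)O[C@:2](C)([CH:5]=[CH:7]2)[S:8]1`, and how does this step stand within its class? As drawn, from left to right, this step is a hetero-Diels-Alder reaction of a diene with a thiocarbonyl compound.

C3-C6 and C2-S8 have to be made: two bonds form, each joining one end of the diene to one atom of the thiocarbonyl group. C6-S8 drops to a single bond. Within the diene, C3-C7 and C5-C2 each drop to a single bond, and C7-C5 rises to a double bond. The molecule on the left is a furan, a five-membered ring of one oxygen and four carbons: C2 and C3 are the two carbons bonded to the oxygen, and each bears a methyl group, while C5 and C7 each bear one hydrogen. In the molecule on the right, C6 bears a methyl group and a methoxymethyl group and is double-bonded to S8. The product is a single bicyclic molecule with C2 and C3 as bridgeheads, joined by three bridges: the oxygen, the pair C5 and C7, and the pair S8 and C6. A six-membered ring runs through C3, C7, C5, C2, S8 and C6. The product is drawn with a defined configuration at C2, C3 and C6.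

Each reaction energy is taken between the separate, relaxed molecules of the two sides; the two levels differ in how the energy is computed, not in the structures: the geometries are those of B3LYP-D3(BJ)/def2-SVP; electronic energies in the gas phase are used throughout. This step's reaction energy reads -10.3 kcal/mol at B3LYP-D3(BJ)/def2-SVP and -14.4 kcal/mol at ωB97M-V/def2-TZVP; that is a shift of -4.1 kcal/mol. For this class (160 counted steps), shifts run from -5.9 kcal/mol to -1.6 kcal/mol in eight cases of ten, with a median of -3.8 kcal/mol; this step is among those counted and lies inside that span. For a further step of this class, the reaction energy at ωB97M-V/def2-TZVP is estimated as the one at B3LYP-D3(BJ)/def2-SVP less 3.8 kcal/mol, allowing 2.2 kcal/mol (how far that span reaches from its median); the margin is on the shift between the two levels alone, not on how accurate either level is; in this class the margin exceeds half of the median shift (2.2 kcal/mol against 3.8 kcal/mol): eight of ten counted steps shift the same way, by anything from -5.9 kcal/mol to -1.6 kcal/mol, so the rule gives the direction rather than the size. Applied to this step, the rule turns -10.3 kcal/mol into -14.1 kcal/mol (less 3.8 kcal/mol), against -14.4 kcal/mol at ωB97M-V/def2-TZVP; the difference, 0.3 kcal/mol, is inside the margin; taken over unchanged, the value at B3LYP-D3(BJ)/def2-SVP would lie 4.1 kcal/mol from the one at ωB97M-V/def2-TZVP.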